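`CC(C)/[CH:6]=[S+:5]/[O-:3].C/[CH:4]=[CH:2]\CC#N`

Two bonds have to be made, C6-C2 and O3-C4, and the reaction as drawn is `CC(C)/[CH:6]=[S+:5]/[O-:3].C/[CH:4]=[CH:2]\CC#N>>CC(C)[C@H:6]1[S:5][O:3][C@H:4](C)[C@@H:2]1CC#N`. No bond is drawn as breaking outright, and nothing here gets taken on trust until the atoms have been checked one at a time. C6-S5 drops to a single bond and C2-C4 drops to a single bond. S5-O3 is drawn as a single bond on both sides of the arrow. In `CC(C)/[CH:6]=[S+:5]/[O-:3]`, C6 carries an isopropyl group and one hydrogen and is double-bonded to S5; S5 bears the formal positive charge and O3 the formal negative charge. In `C/[CH:4]=[CH:2]\CC#N`, C2 and C4 share the double bond; C4 carries a methyl group, and C2 carries a methylene group with the cyano group on it. The new bonds pair C6 with C2 and O3 with C4. The drawn product `CC(C)[C@H:6]1[S:5][O:3][C@H:4](C)[C@@H:2]1CC#N` has a five-membered ring of C6, S5, O3, C4 and C2, with neither formal charge left on S5 or O3. The isopropyl group stands on C6, the methyl group on C4 and the cyano-bearing methylene on C2, and these three ring carbons are drawn as stereocentres.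

As drawn, from left to right, this step is a 1,3-dipolar cycloaddition of a sulfine (a thiocarbonyl oxide) to an alkene. This sulfine has two forms, and this step starts from the one with the larger group on carbon across from the oxygen; its barrier and reaction energy count from that form alone.

A sceptic asks for the terms of every number. Here the level is B3LYP-D3(BJ)/def2-SVP in the gas phase, energies are told in electronic energy and a barrier is measured from the complex of the two partners, save where something else is named. Further, by bond order is meant the Wiberg bond order in the IAO basis, by charge the IAO charge.

Take C6 and C2, then O3 and C4: how far apart do these atoms stand, and what has the energy come to, at a point near the start of the stretch? Once 4% of the stretch of the path in which the bonds change lies behind, the electronic energy at B3LYP-D3(BJ)/def2-SVP in the gas phase has come to 11.1 kcal/mol above the complex of the two partners; C6-C2 measures 2.72 Å (bond order 0.06), O3-C4 measures 2.61 Å (0.06).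

Where does the transition state lie? In the calculation, 47% of the stretch of the path in which the bonds change lies before the transition state. How high does it stand? The climb comes out as an 18.7 kcal/mol barrier at B3LYP-D3(BJ)/def2-SVP in the gas phase, in electronic energy, above the complex of the two partners. Beside it stands a 25.9 kcal/mol barrier at ωB97M-V/def2-TZVP//B3LYP-D3(BJ)/def2-SVP in the gas phase, in electronic energy, above the complex of the two partners. And how far have the two forming bonds come at that point? Early or late is judged here by the bond orders: on average the two forming bonds have come 34% of their way at the transition state (early under 40%, late over 60%), which makes it early; the place on the way, in per cent of the stretch, is a second measure. The path runs in one stage.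

Past the transition state, what do C6-C2 and O3-C4 measure, and where does the energy stand? Once 73% of the stretch of the path in which the bonds change lies behind, the electronic energy at B3LYP-D3(BJ)/def2-SVP in the gas phase has come to 7.1 kcal/mol above the complex of the two partners; C6-C2 measures 1.94 Å (bond order 0.76), O3-C4 measures 1.88 Å (0.66). The path goes on beyond the point at 73% of that stretch: the energy there is still 42.7 kcal/mol above the minimum at the product end of the path. The calculation gives a reaction energy of -35.6 kcal/mol at B3LYP-D3(BJ)/def2-SVP in the gas phase, in electronic energy, between the minima at the two ends of the path. The def2-SVP basis is too small for the bonds of oxidised sulfur. B3LYP-D3(BJ)/def2-SVP puts this step's reaction energy too low: on the same geometries ωB97M-V/def2-TZVP gives -31.1 kcal/mol.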